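`c1ccc([C:6]#[N+:8][S-:3])cc1.COC[C:4]#[CH:7]>>COC[c:4]1[s:3][n:8][c:6](-c2ccccc2)[cH:7]1`

`c1ccc([C:6]#[N+:8][S-:3])cc1.Br[C:4]#[CH:7]>>Br[c:4]1[s:3][n:8][c:6](-c2ccccc2)[cH:7]1`

Each of the two reactions drawn here, read from left to right, is a 1,3-dipolar cycloaddition of a nitrile sulfide to an alkyne.

One group separates these two reactions: the methoxymethyl member carries a methoxymethyl group on C4 of the alkyne, and the bromo member carries a bromine atom on that same carbon. The other partner is the same in both, a nitrile sulfide with a phenyl ring on C6, C6 triply bonded to N8, and a terminal sulfur, S3, at the other end. Formally N8 holds the positive charge and S3 the negative one. Each alkyne is terminal: C4 is triply bonded to C7, and C7 bears a hydrogen. Two new bonds form, in the same way in both members: C6-C7 joins the nitrile sulfide's carbon to the alkyne's hydrogen-bearing carbon, and S3-C4 joins the sulfur to the substituted alkyne carbon. Nothing is drawn as breaking outright; the triple bonds C6-N8 and C7-C4 become bonds of the new ring. The changed group stands directly on a reacting atom: C4, one end of the new S3-C4 bond. Each product is an isothiazole, a five-membered ring. Going round that ring, the atoms are S3, C4, C7, C6 and N8.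

All barriers here are electronic energies in the gas phase; each structure is the one optimised at B3LYP-D3(BJ)/def2-SVP, whatever the level of its energy; the zero of both barriers is the separated molecules; no lower barrier is named where the two lie within 1.0 kcal/mol.

At B3LYP/def2-SVP the calculation gives 12.4 kcal/mol for the methoxymethyl member and 15.0 kcal/mol for the bromo member; the methoxymethyl member's is the lower by 2.6 kcal/mol.

The methoxymethyl member's barrier stands at 5.3 kcal/mol and the bromo member's at 8.1 kcal/mol at B3LYP-D3(BJ)/def2-SVP: the two lie 2.8 kcal/mol apart, and the methoxymethyl member has the lower barrier.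

Set against B3LYP/def2-SVP, B3LYP-D3(BJ)/def2-SVP moves the methoxymethyl member's barrier by -7.1 kcal/mol and the bromo member's by -6.9 kcal/mol; taken as the bromo member's barrier less the methoxymethyl member's, the gap is +2.6 kcal/mol at B3LYP/def2-SVP and +2.8 kcal/mol at B3LYP-D3(BJ)/def2-SVP, a move of 0.2 kcal/mol.

For the 383 pairs counted in this class, which 291 reactions make up, a single barrier moves by a median of 7.9 kcal/mol, the gap of a pair by a median of 0.3 kcal/mol, signs left aside; eight of ten gaps stay within 1.2 kcal/mol; 148 of the pairs have a gap that is called at B3LYP/def2-SVP: at B3LYP-D3(BJ)/def2-SVP the order is kept in 94 of these, turned round in 15 and too close to call in 39; the class's count takes in this pair too.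

For a further pair of this class, take the gap at B3LYP/def2-SVP as the estimate of the gap at B3LYP-D3(BJ)/def2-SVP, usually to within 1.2 kcal/mol; against a gap's 0.3 kcal/mol, a barrier's own median move is 7.9 kcal/mol: twice as much or more; none of these numbers says how accurate either level is.

Worked on this pair: a move of 0.2 kcal/mol, within the allowance of 1.2 kcal/mol; and the order stands: the lower barrier is the methoxymethyl member's at B3LYP/def2-SVP and at B3LYP-D3(BJ)/def2-SVP.

How often such an estimate holds was counted on some computed cases of the class; for further cases it may hold less often.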